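How does an open-chain amino imine fall apart into a small imine and an aminocyclopropane in one step, and what does that cost?

Begin with the reactant, `[H]/[N:2]=[C:6](\C)C[CH2:5][C:3](C)(C)[NH2:8]`. At one side sits the imine carbon C6, double-bonded to N2 and bearing a methyl group. A methylene group links C6 to C5, and C5 is bonded to C3, a carbon that holds two methyl groups and the amine nitrogen N8. H8 is one of the amine hydrogens. The products are `C[C:3](C)=[NH:8]` and `C[C:6]1([NH2:2])C[CH2:5]1`.

Setting the drawings side by side gives the list of changes. C3-C5 breaks, and N8-H8 breaks. C5-C6 forms, which makes the three-membered ring of the amine product, and N2-H8 forms. C3-N8 rises to a double bond, and C6-N2 drops to a single bond. At the saddle point the reacting atoms form a ring of six atoms.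

What is open is how the four forming and breaking bonds share the work. Has the hydrogen changed hands at the saddle point? How does the carbon-carbon bond that is given up compare with the one that replaces it?

Bond orders (Wiberg, IAO basis) and IAO charges are ours, at B3LYP-D3(BJ)/def2-SVP on the geometries of the RGD1 data set. The saddle point and the energies are that set's own: electronic energies at B3LYP-D3/TZVP in the gas phase, each side as the set optimised it, each molecule on its own. The set assigned the saddle point to this reaction with a trained classifier, and it reports no path followed from it at a DFT level.

The optimised saddle point shows 2.33 Å for C5-C6 and 1.07 Å for N2-H8 and 2.41 Å for C3-C5 and 1.72 Å for N8-H8 at the transition state. On the hydrogen: N8-H8 has made 80% of its change in bond order, and N2-H8 has made 76% of its change in bond order. On the carbon skeleton: C3-C5 has made 71% of its change in bond order, while C5-C6 has made 23% of its change in bond order. The ring closure is the odd one out among the four: at the transition state, C3-C5 is further along than C5-C6. The same holds against the new bond to hydrogen, because the bond order of N2-H8 at the transition state, 0.71, is larger than that of C5-C6, 0.23.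

How even is the whole change? The bond orders yield a synchronicity of 0.79 at the transition state, and on average the four forming and breaking bonds stand at 63% of their change in bond order at the transition state. Which side does the saddle point look like? By the computed shares, this is a late transition state.

Now the energies. The calculation finds a barrier above the reactant that comes to 66.0 kcal/mol. Comparing the two sides yields a reaction energy that comes to 29.0 kcal/mol. For the way back, imine and aminocyclopropane face a 37.0 kcal/mol reverse barrier above the separate products.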